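Exam question: trace the reaction of `CN(C)C(=O)C=[N+]=[N-]` with `C#CCC` along its path, bond by bond.

The reaction as drawn, with labels on the reacting atoms, is `CN(C)C(=O)[CH:5]=[N+:9]=[N-:2].CC[C:1]#[CH:4]>>CC[C:1]1=[CH:4][C@H:5](C(=O)N(C)C)[N:9]=[N:2]1`. The step drawn here, read from left to right, is a 1,3-dipolar cycloaddition of a diazo compound to an alkyne.

In the diazo compound, C5 carries one hydrogen and a dimethylamide group, whose carbonyl carbon is bonded straight to C5. The amide nitrogen bears two methyl groups. C5 is double-bonded to N9, the middle atom of the diazo unit, which has a formal positive charge. N9 is double-bonded to N2, the outer atom, which has a formal negative charge. In the alkyne, C4 is the end carbon and has one hydrogen, while C1 is the inner carbon and carries an ethyl group. C4 and C1 are joined by a triple bond.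

The drawn product tells which bonds must change. C5-C4 forms and N2-C1 forms, so a ring closes. The product holds a ring of five atoms, running C1, C4, C5, N9, N2 and back to C1. C5-N9 drops to a single bond. C4-C1 is triple on the left of the reaction as drawn and double on the right. The ethyl group stays on C1 and the dimethylamide group stays on C5, which now bears four different groups and is drawn as a stereocentre. The product as drawn has no formal charges.

Energies and bond orders come in now. Unless something else is named, barriers are counted from the complex of the two partners and given in electronic energy, in the gas phase, at B3LYP-D3(BJ)/def2-SVP. The bond orders are of Wiberg's kind, in the IAO basis.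

The pairs to watch on the path are C5 with C4 and N2 with C1. Once 24% of the stretch of the path in which the bonds change lies behind, the electronic energy at B3LYP-D3(BJ)/def2-SVP in the gas phase has come to 18.1 kcal/mol above the complex of the two partners; C5-C4 measures 2.29 Å (bond order 0.23), N2-C1 measures 2.39 Å (0.19).

Where does the transition state lie? The transition state comes at 30% of the stretch of the path in which the bonds change.

How high does it stand? The calculation gives a barrier of 18.7 kcal/mol at B3LYP-D3(BJ)/def2-SVP in the gas phase, in electronic energy, above the complex of the two partners. Beside it stands a barrier of 21.6 kcal/mol at ωB97M-V/def2-TZVP//B3LYP-D3(BJ)/def2-SVP in the gas phase, in electronic energy, above the complex of the two partners.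

How far have the two forming bonds come at the transition state? Early or late is judged here by the bond orders: on average the two forming bonds have come 27% of their way at the transition state (early under 40%, late over 60%), which makes it early; the place on the way, in per cent of the stretch, is a second measure.

In that transition state the reacting atoms form a ring of five atoms, and the carbonyl group on C5 is s-trans, with its oxygen on the side of its bond to C5 away from the double bond C5-N9. The path runs in one stage.

Turn again to C5-C4 and N2-C1. Once 97% of the stretch of the path in which the bonds change lies behind, the electronic energy at B3LYP-D3(BJ)/def2-SVP in the gas phase has come to 33.8 kcal/mol below the complex of the two partners; C5-C4 measures 1.54 Å (bond order 1.00), N2-C1 measures 1.59 Å (0.97).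

From the point at 97% of that stretch the energy has 12.3 kcal/mol yet to fall to the minimum at the product end of the path. The step has a -46.1 kcal/mol reaction energy at B3LYP-D3(BJ)/def2-SVP in the gas phase, in electronic energy, between the minima at the two ends of the path.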